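In `O=[C:1]1[CH:8]=[C:6](c2ccccc2)[C@H:9]1c1cccnc1>>O=[C:1]=[CH:8]/[C:6](c1ccccc1)=[CH:9]/c1cccnc1`, the ring on the left carries a pyridyl group on the saturated carbon C9, and C9 is bonded directly to the carbonyl carbon C1. The phenyl group stands on C6, one end of the ring double bond; C8, the other end, carries one hydrogen and is bonded to C1. Reading across to the right, the four-membered ring is gone: C1-C9 breaks, C1-C8 rises to a double bond, C6-C9 rises to a double bond, and C8-C6 drops to a single bond. As drawn, from left to right, this step is an electrocyclic ring opening of a cyclobutenone to a vinylketene.

The forecaster reasoned that the phenyl and pyridyl groups would end up conjugated with the new double bond and would stabilise the product. The forecaster thought that opening the four-membered ring would be the main driving force, while it judged the ketene to be a fairly high-energy group. It concluded that these effects would roughly cancel and leave the reaction on the uphill side. The forecaster argued that an unsubstituted cyclobutenone would open with some effort and that the aryl groups at C9 and C6 should make the opening easier.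

So what does it cost to open this ring? What follows is electronic energy at ωB97M-V/def2-TZVP on geometries from B3LYP-D3(BJ)/def2-SVP in the gas phase wherever nothing else is named, with each barrier counted from the minimum at the reactant end of the path. For this four-membered ketone, the calculation gives a barrier of 24.5 kcal/mol in electronic energy above the minimum at the reactant end of the path at ωB97M-V/def2-TZVP//B3LYP-D3(BJ)/def2-SVP in the gas phase. The blind forecast of 27.0 kcal/mol for the barrier in electronic energy above the minimum at the reactant end of the path at ωB97M-V/def2-TZVP//B3LYP-D3(BJ)/def2-SVP in the gas phase was 2.5 kcal/mol too high.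

That bare number is one of several ways to quote the same saddle point. The first correction gives a barrier of 22.8 kcal/mol in electronic energy with zero-point energy above the minimum at the reactant end of the path at ωB97M-V/def2-TZVP//B3LYP-D3(BJ)/def2-SVP in the gas phase. The next kind of energy gives a barrier of 22.8 kcal/mol in enthalpy above the minimum at the reactant end of the path at ωB97M-V/def2-TZVP//B3LYP-D3(BJ)/def2-SVP in the gas phase. The number that goes into a rate equation is the cost of reaching the saddle point once heat and molecular motion are counted in. Its first version comes to a barrier of 23.3 kcal/mol in free energy (harmonic, 1 atm) above the minimum at the reactant end of the path at ωB97M-V/def2-TZVP//B3LYP-D3(BJ)/def2-SVP in the gas phase. Another treatment of the low modes leads to a barrier of 23.0 kcal/mol in free energy (low modes after Grimme, 1 atm) above the minimum at the reactant end of the path at ωB97M-V/def2-TZVP//B3LYP-D3(BJ)/def2-SVP in the gas phase. The other standard state gives a barrier of 23.3 kcal/mol in free energy (harmonic, 1 M) above the minimum at the reactant end of the path at ωB97M-V/def2-TZVP//B3LYP-D3(BJ)/def2-SVP in the gas phase. With both changes in place, the figure is a barrier of 23.0 kcal/mol in free energy (low modes after Grimme, 1 M) above the minimum at the reactant end of the path at ωB97M-V/def2-TZVP//B3LYP-D3(BJ)/def2-SVP in the gas phase.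

Now keep the geometries and swap the method. The barrier in electronic energy above the minimum at the reactant end of the path in the gas phase, always with the saddle point and the minima on both sides as optimised at B3LYP-D3(BJ)/def2-SVP, comes to 20.0 kcal/mol at B3LYP-D3(BJ)/def2-SVP, 23.0 kcal/mol at M06-2X/def2-TZVP, 21.7 kcal/mol at PBE0-D3(BJ)/def2-TZVP and 24.5 kcal/mol at ωB97M-V/def2-TZVP. Taking the methods one at a time, in electronic energy in the gas phase, the change from B3LYP-D3(BJ)/def2-SVP to M06-2X/def2-TZVP//B3LYP-D3(BJ)/def2-SVP raises the barrier, counted from the minimum at the reactant end of the path, by 3.0 kcal/mol. The second comparison runs the same way: in electronic energy in the gas phase, the change from B3LYP-D3(BJ)/def2-SVP to PBE0-D3(BJ)/def2-TZVP//B3LYP-D3(BJ)/def2-SVP raises the barrier, counted from the minimum at the reactant end of the path, by 1.7 kcal/mol.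

That leaves the other side of the saddle point, where the open-chain ketene lands against the ring. The step ends with a reaction energy of 2.3 kcal/mol in electronic energy between the minima at the two ends of the path at ωB97M-V/def2-TZVP//B3LYP-D3(BJ)/def2-SVP in the gas phase. The geometry method gives a reaction energy of 0.3 kcal/mol in electronic energy between the minima at the two ends of the path at B3LYP-D3(BJ)/def2-SVP in the gas phase. The blind forecast of 3.0 kcal/mol for the reaction energy in electronic energy between the minima at the two ends of the path at ωB97M-V/def2-TZVP//B3LYP-D3(BJ)/def2-SVP in the gas phase was 0.7 kcal/mol too high, which counts as a hit.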